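`C/[N:7]=[N+:8](\C)[N-:5]c1ccccc1F.Cl[C:9]#[CH:3]>>C[N:7]1[N:8](C)[N:5](c2ccccc2F)[CH:3]=[C:9]1Cl`

`C/[N:7]=[N+:8](\C)[N-:5]c1ccccc1F.Br[C:9]#[CH:3]>>C[N:7]1[N:8](C)[N:5](c2ccccc2F)[CH:3]=[C:9]1Br`

The pair shown is made of two reactions of a single class: from left to right as drawn, a 1,3-dipolar cycloaddition of an azimine to an alkyne each time.

The single change between the two reactions is the halogen on C9: the chloro member carries a chlorine atom there, the bromo member a bromine atom. On the left-hand side of each stand two separate molecules, the azimine and an alkyne. The azimine is an open chain of three nitrogen atoms, N7, N8 and N5. N7 and N8 each bear a methyl group. N7 is double-bonded to N8, which holds the formal positive charge, and N5, singly bonded to N8, holds the formal negative charge and bears an ortho-fluorophenyl ring. In the alkyne, C3 carries hydrogen, C9 carries the halogen, and C9-C3 is a triple bond. On the right-hand side of each stands one molecule, a five-membered ring of N7, N8, N5, C3 and C9 with no formal charges. Two bonds form, N7-C9 and N5-C3. No bond between two atoms is gone outright: N7-N8 drops to a single bond, and C9-C3 drops to a double bond. On the left-hand side the halogen sits directly on C9, an atom whose bonds change, at one end of the triple bond. On the right-hand side it sits on the same atom, now a ring carbon bonded to N7 and C3.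

A difference of 1.0 kcal/mol or less is too close to call; above that, the lower reaction energy is the more negative or less positive one; neither the kind of energy nor the medium changes: each number is an electronic reaction energy in the gas phase; the four numbers rest on the structures optimised at B3LYP-D3(BJ)/def2-SVP; both reaction energies are defined alike: the difference between the separate, relaxed molecules of the two sides, with the left-hand side subtracted.

The chloro member's reaction energy at B3LYP/def2-SVP amounts to -55.9 kcal/mol, the bromo member's to -53.5 kcal/mol: a difference of 2.4 kcal/mol, and the chloro member lies lower.

The reaction energies at B3LYP-D3(BJ)/def2-SVP are -63.5 kcal/mol (the chloro member) and -61.8 kcal/mol (the bromo member): the chloro member is lower in reaction energy by 1.7 kcal/mol.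

The bromo member's reaction energy less the chloro member's equals the energy of an exchange on paper, in which the bromo member's reaction runs forwards and the chloro member's backwards.

Between B3LYP/def2-SVP and B3LYP-D3(BJ)/def2-SVP the shifts in reaction energy are -7.6 kcal/mol for the chloro member, -8.3 kcal/mol for the bromo member; the difference was +2.4 kcal/mol and becomes +1.7 kcal/mol: a change of 0.7 kcal/mol.

Within the class (570 counted pairs from 377 reactions), this change of level shifts a reaction energy by 8.0 kcal/mol and the difference within a pair by 0.4 kcal/mol, median sizes; in eight pairs out of ten the difference changes by at most 0.9 kcal/mol; a lower member can be named at B3LYP/def2-SVP in 460 pairs: at B3LYP-D3(BJ)/def2-SVP the same member is lower in 424, the other in none, and the call is too close in 36; that count includes this pair.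

If a further pair from the class is to be judged, the difference at B3LYP/def2-SVP serves as the estimate at B3LYP-D3(BJ)/def2-SVP, to within 0.9 kcal/mol eight times out of ten; the ranking is kept in 424 of 460 ranked pairs; the 0.4 kcal/mol of a difference compares with 8.0 kcal/mol for a reaction energy on its own: at least double; what is measured is the change of level, not the error of either level.

The rule, applied to this pair, misses by 0.7 kcal/mol, within the 0.9 kcal/mol allowed; and the chloro member keeps the lower reaction energy from B3LYP/def2-SVP to B3LYP-D3(BJ)/def2-SVP.

How often such an estimate holds was counted on some computed cases of the class; for further cases it may hold less often.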